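`N#CC[C:4]1=[C:5](C(F)(F)F)[C@@H:8]2CC[C@H:6]1[C:9]2=[O:1]>>N#CC[C:4]1=[CH:6]CC[CH:8]=[C:5]1C(F)(F)F.[C-:9]#[O+:1]`

`CC(=O)OC[C:4]1=[C:5](C(F)(F)F)[C@H:8]2CC[C@@H:6]1[C:9]2=[O:1]>>CC(=O)OC[C:4]1=[CH:6]CC[CH:8]=[C:5]1C(F)(F)F.[C-:9]#[O+:1]`

One class holds both reactions shown: taken from left to right as drawn, either one is a cheletropic loss of carbon monoxide from a cyclic ketone to a diene.

The cyanomethyl member and the acetoxymethyl member share one frame: the left-hand side is a single bicyclic ketone, a six-membered carbon ring spanned by a one-carbon carbonyl bridge, and the right-hand side holds two molecules, a cyclohexadiene and carbon monoxide. On the left the carbonyl carbon C9 is bonded to the two bridgehead carbons, C6 and C8. Both of these bonds, C8-C9 and C6-C9, are gone on the right, where C9 and O1 alone make up the carbon monoxide. C9-O1 is drawn as a double bond in the ketone and as a triple bond in carbon monoxide. The ring of the ketone has its one carbon-carbon double bond between C4 and C5. On the right C5-C4 drops to a single bond, C4-C6 rises to a double bond and C8-C5 rises to a double bond, so the ring of the product carries two double bonds. The one group that is changed stands on C4: a cyanomethyl group in the cyanomethyl member, an acetoxymethyl group in the acetoxymethyl member. On each side the methylene end of this group is bonded to C4, directly on an atom whose bonds change, and the bonds within the group are drawn alike on both sides.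

The four reaction energies are computed at B3LYP-D3(BJ)/def2-SVP for the gas phase; for both members the reaction energy is taken between the separate, relaxed molecules of the two sides, right-hand side less left-hand side; a difference of 1.0 kcal/mol or less is too close to call; above that, the lower reaction energy is the more negative or less positive one; structures are not part of the comparison: reactants and products are those of B3LYP-D3(BJ)/def2-SVP, and so are the harmonic frequencies; zero-point correction means adding, for each molecule, the energy that its harmonic vibrations keep at absolute zero. In electronic energy, 9.5 kcal/mol is computed as the reaction energy of the cyanomethyl member, 12.3 kcal/mol as that of the acetoxymethyl member; the cyanomethyl member's reaction energy is the lower of the two, by 2.8 kcal/mol. The cyanomethyl member's reaction energy in the zero-point-corrected energy amounts to 5.6 kcal/mol, the acetoxymethyl member's to 8.3 kcal/mol, so that the cyanomethyl member lies 2.7 kcal/mol lower. The difference, the acetoxymethyl member's reaction energy less the cyanomethyl member's, is what a formal exchange would cost or give: the acetoxymethyl member's reaction forwards together with the cyanomethyl member's backwards. On going from electronic energy to the zero-point-corrected energy the reaction energy of the cyanomethyl member shifts by -3.9 kcal/mol, the one of the acetoxymethyl member by -4.0 kcal/mol; with its sign, the difference is +2.8 kcal/mol before and +2.7 kcal/mol after the change, 0.1 kcal/mol apart. For this class the count runs over 320 pairs, which draw on 264 reactions: the median shift of a reaction energy is 4.1 kcal/mol in size, the median change of a difference 0.1 kcal/mol; eight in ten differences change by 0.3 kcal/mol or less; for the 192 pairs that can be ranked in electronic energy, the ranking in the zero-point-corrected energy is the same in 178, reversed in none and too close to call in 14; this pair was itself counted. In the case of one more pair from this class, take the difference in the zero-point-corrected energy to be its value in electronic energy: within 0.3 kcal/mol of that value eight times out of ten; the ranking is kept in 178 of 192 ranked pairs; the 0.1 kcal/mol of a difference compares with 4.1 kcal/mol for a reaction energy on its own: at least double; whether the harmonic treatment is right in itself, these counts do not say. In this pair the difference changes by 0.1 kcal/mol, within the rule's 0.3 kcal/mol; the ranking is the same both times: the cyanomethyl member lies lower in electronic energy and in the zero-point-corrected energy.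

How often such an estimate holds was counted on some computed cases of the class; for further cases it may hold less often.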